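What happens in `C=[CH:5]C.[H]/N=C(\N)[C:9](C)=[O:4]>>[H]/N=C(\N)[C:9](C)([OH:4])[C:5](=C)C`, and how high is its barrier?

Begin with what sits on the reacting atoms. C5 is the central carbon of propene, `C=[CH:5]C`: it bears H5, a methyl group and a double bond to the methylene end. C9 is the carbonyl carbon of the second molecule, `[H]/N=C(\N)[C:9](C)=[O:4]`: it bears O4 by a double bond, a methyl group, and a carbon that carries an amino group and an imine nitrogen with a hydrogen of its own. Both molecules are neutral and open-chain as drawn.

The steps of its class are taken from two public data sets and computed anew: those in which the same pattern of bonds between the same elements forms, breaks and changes in order.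

Now follow the atoms from one molecule to the other. The step joins the two molecules at two places. C5 meets C9, and C9-C5 forms. H5 passes from the carbon of propene to the oxygen of the carbonyl group: C5-H5 breaks and O4-H5 forms. C9-O4 drops to a single bond. That makes two bonds formed and one broken, and the carbon-hydrogen bond at C5 has been added across the carbonyl group in a single step. The four atoms involved are C5, H5, O4 and C9, and at the saddle point these reacting atoms form a ring of four atoms.

What is new in the product, `[H]/N=C(\N)[C:9](C)([OH:4])[C:5](=C)C`, is the bond between the two carbons and the hydroxyl group on C9. C9 now bears four single bonds, and C5 bears C9 where H5 stood, with its double bond to the methylene end in place.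

Both barriers are electronic energies in the gas phase, counted from the separated molecules, on geometries from B3LYP-D3(BJ)/def2-SVP. At B3LYP/def2-SVP this step's barrier is 76.3 kcal/mol, at B3LYP-D3(BJ)/def2-SVP 69.0 kcal/mol: a move by -7.3 kcal/mol. Eight of ten of the 89 steps of its class computed alike show a move between -6.6 kcal/mol and -3.8 kcal/mol, with a median of -4.8 kcal/mol: this step lies under the lower end of that span. What to allow for on a next step of this class computed alike: 1.8 kcal/mol around the barrier at B3LYP/def2-SVP with the class's median added, as in eight of ten or more of these steps. For this step the sum did not come within the allowance: 71.5 kcal/mol, 2.5 kcal/mol from its barrier at B3LYP-D3(BJ)/def2-SVP; without the median added the miss is 7.3 kcal/mol; this step is one of the 89 steps counted.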